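Exam question: how high is the barrier of `CCC[C:3]1=[CH:1][CH2:8]N(C(C)=O)[CH2:9]1>>CCC[c:3]1[cH:1][cH:8]n(C(C)=O)[cH:9]1.[H][H]`, and how far does its value differ from one level of theory to another on one set of structures?

The H8-H9 bond has to form, while C8-H8 and C9-H9 break. H8 is bonded to C8 and H9 to C9, and these two carbons are the ring atoms bonded to the nitrogen, which bears the acetyl group. The ring has five members: C3, C1, C8, the nitrogen and C9, with the propyl chain on C3. In the product, drawn as `CCCc1ccn(C(C)=O)c1` beside `[H][H]`, all five atoms are still in the ring. As drawn, from left to right, this step is a loss of dihydrogen from a five-membered ring (a 1,4-elimination across the ring).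

The saddle point and the minima on both sides were optimised at B3LYP-D3(BJ)/def2-SVP, and every other level is a single point on those structures. Three questions are open. How high does the saddle point stand at each level? What reaction energy does each level give? By how much does each single point differ from the geometry's own level?

The setting, unless another is named: electronic energy, B3LYP-D3(BJ)/def2-SVP, the gas phase, with a barrier measured from the reactant at its lowest located minimum. On the optimised structures the calculation arrives at a barrier that comes to 58.3 kcal/mol above the reactant at its lowest located minimum, in electronic energy at B3LYP-D3(BJ)/def2-SVP in the gas phase. The first single point brings a barrier that comes to 62.7 kcal/mol above the reactant at its lowest located minimum, in electronic energy at B3LYP/6-31G(d)//B3LYP-D3(BJ)/def2-SVP in the gas phase. The second brings a barrier that comes to 59.2 kcal/mol above the reactant at its lowest located minimum, in electronic energy at B3LYP-D3(BJ)/def2-TZVP//B3LYP-D3(BJ)/def2-SVP in the gas phase. A third single point, with another functional and the first basis set, yields a barrier that comes to 63.7 kcal/mol above the reactant at its lowest located minimum, in electronic energy at M06-2X/6-31G(d)//B3LYP-D3(BJ)/def2-SVP in the gas phase. The fourth yields a barrier that comes to 58.1 kcal/mol above the reactant at its lowest located minimum, in electronic energy at PBE0-D3(BJ)/def2-TZVP//B3LYP-D3(BJ)/def2-SVP in the gas phase.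

Now the reaction energies, in the same order of levels. The geometry's own level has a reaction energy of 16.7 kcal/mol between the separate, relaxed molecules of the two sides, in electronic energy at B3LYP-D3(BJ)/def2-SVP in the gas phase. The first single point has a reaction energy of 16.0 kcal/mol between the separate, relaxed molecules of the two sides, in electronic energy at B3LYP/6-31G(d)//B3LYP-D3(BJ)/def2-SVP in the gas phase. The second has a reaction energy of 15.3 kcal/mol between the separate, relaxed molecules of the two sides, in electronic energy at B3LYP-D3(BJ)/def2-TZVP//B3LYP-D3(BJ)/def2-SVP in the gas phase. The third comes to a reaction energy of 18.8 kcal/mol between the separate, relaxed molecules of the two sides, in electronic energy at M06-2X/6-31G(d)//B3LYP-D3(BJ)/def2-SVP in the gas phase. The fourth comes to a reaction energy of 19.1 kcal/mol between the separate, relaxed molecules of the two sides, in electronic energy at PBE0-D3(BJ)/def2-TZVP//B3LYP-D3(BJ)/def2-SVP in the gas phase.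

That leaves the shifts of the barrier, each taken against the geometry's own level. For the first single point, going from B3LYP-D3(BJ)/def2-SVP to B3LYP/6-31G(d)//B3LYP-D3(BJ)/def2-SVP, in electronic energy in the gas phase, raises the barrier, counted from the reactant at its lowest located minimum, by 4.4 kcal/mol. For the second, going from B3LYP-D3(BJ)/def2-SVP to B3LYP-D3(BJ)/def2-TZVP//B3LYP-D3(BJ)/def2-SVP, in electronic energy in the gas phase, moves the barrier, counted from the reactant at its lowest located minimum, by 0.9 kcal/mol: the two values count as about the same. For the third, going from B3LYP-D3(BJ)/def2-SVP to M06-2X/6-31G(d)//B3LYP-D3(BJ)/def2-SVP, in electronic energy in the gas phase, raises the barrier, counted from the reactant at its lowest located minimum, by 5.4 kcal/mol. For the fourth, going from B3LYP-D3(BJ)/def2-SVP to PBE0-D3(BJ)/def2-TZVP//B3LYP-D3(BJ)/def2-SVP, in electronic energy in the gas phase, moves the barrier, counted from the reactant at its lowest located minimum, by 0.2 kcal/mol: the two values count as about the same.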